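The forecaster could see the drawn structures, the list of bonds that change, and the method and medium to be used. It could not see a single number from the calculation. The starting material is `C[N:2]([CH:6]=O)[C:4](=O)[OH:5]`: a nitrogen, N2, that carries a methyl group, a formyl group at C6 and a carboxylic acid group at C4, whose hydroxyl oxygen is O5. The products are `C[N:2]=[C:4]=O` and `O=[CH:6][OH:5]`. To get there, C6-O5 forms, N2-C6 breaks and C4-O5 breaks. The four reacting atoms, O5, C4, N2 and C6, make up a ring of four at the transition state, and the formyl group ends up on oxygen where it had been on nitrogen.

The forecaster reasoned that moving an acyl group across so tight a ring should be geometrically awkward. It thought that O5 would have to approach C6 from an angle that the ring could not easily allow, so that the barrier should be high. The forecaster argued that stable products and a good leaving fragment should hold the barrier below that of a plain bond rupture, and it guessed a value on that footing. For the geometry, the forecaster pictured C6 on its way to a tetrahedral arrangement. It expected the new C6-O5 contact to be still long, and it expected N2-C6 to be stretched beyond its amide length yet still holding. The forecaster judged that bond making and bond breaking would be equally advanced, so that the transition state should be central.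

Now the geometry from the calculation. The starting minimum has an N2-C6 distance of 1.40 Å at the reactant end of the path and a C4-O5 distance of 1.35 Å. The saddle point shows lengths of 1.58 Å for C6-O5 and 1.76 Å for N2-C6 and 1.88 Å for C4-O5 at the transition state. For the bookkeeping of the bonds, by bond order is meant the Wiberg bond order in the IAO basis, by charge the IAO charge, at B3LYP-D3(BJ)/def2-SVP. On that measure, C6-O5 has made 59% of its change in bond order at the transition state, and N2-C6 has made 55% of its change in bond order. For the third bond, C4-O5 has made 68% of its change in bond order. As for the overall position, on average the three forming and breaking bonds stand at 60% of their change in bond order. The calculation also finds that along the path the bonds change in one stage.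

Then the question of how high the saddle point lies. For the energies, what follows is electronic energy at M06-2X/def2-TZVP on geometries from B3LYP-D3(BJ)/def2-SVP in the gas phase wherever nothing else is named, with each barrier counted from the minimum at the reactant end of the path. The calculation gives a 67.6 kcal/mol barrier in electronic energy above the minimum at the reactant end of the path at M06-2X/def2-TZVP//B3LYP-D3(BJ)/def2-SVP in the gas phase. The choice of method can be checked on the same geometry: the same saddle point gives a barrier in electronic energy above the minimum at the reactant end of the path in the gas phase of 65.1 kcal/mol at B3LYP-D3(BJ)/def2-SVP, 65.2 kcal/mol at ωB97M-V/def2-TZVP and 67.6 kcal/mol at M06-2X/def2-TZVP. For the balance between the two ends, the calculation gives a reaction energy of 21.8 kcal/mol in electronic energy between the minima at the two ends of the path at M06-2X/def2-TZVP//B3LYP-D3(BJ)/def2-SVP in the gas phase.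

That leaves the guesses, one at a time. On the forming bond, the blind forecast of 1.85 Å for C6-O5 at the transition state came out 0.27 Å too long. On the breaking amide bond, the forecast of 1.65 Å for N2-C6 came out 0.11 Å too short, which counts as a hit. On the place of the saddle point along the path, the blind forecast that the transition state would be central does not hold: this is a late transition state. On the height, the blind forecast of 42.0 kcal/mol for the barrier in electronic energy above the minimum at the reactant end of the path at M06-2X/def2-TZVP//B3LYP-D3(BJ)/def2-SVP in the gas phase came out 25.6 kcal/mol too low.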